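Start with what sits on the reacting atoms. In `c1ccc([C:1]#[N+:8][CH2-:2])cc1` a phenyl ring sits on C1, N8 with its formal positive charge stands next to C1, and C2 at the other end is a bare methylene with a formal negative charge. In `COC[N:3]=[CH2:4]` C4 is a bare methylene end, doubly bonded to N3, and N3 carries a methoxymethyl group. So which atoms can join up? Put the two molecules together as drawn and you arrive at `COC[N:3]1[CH2:2][N:8]=[C:1](c2ccccc2)[CH2:4]1`. Read the labels in that product: C1-C4 is a new bond, C2-N3 is a new bond, C1-N8 drops from a triple to a double bond, and C4-N3 drops to a single bond. Count the ring atoms and you have five: N3, C2, N8, C1 and C4. The phenyl ring stays on C1, and the methoxymethyl group stays on N3.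

The step drawn here, read from left to right, is a 1,3-dipolar cycloaddition of a nitrile ylide to an imine.

What can you ask of this step now? How high is the barrier, how does that number depend on the point you count from, and what do other levels give for the same structures?

Where do the structures come from? The saddle point and the minima on both sides were optimised at B3LYP-D3(BJ)/def2-SVP, and every other level you meet today is a single point on those structures. The level is B3LYP-D3(BJ)/def2-SVP in the gas phase, the energies are given in electronic energy and a barrier is counted from the separated molecules, unless something else is named. How high, then, is the barrier? The calculation gives a 1.6 kcal/mol barrier at B3LYP-D3(BJ)/def2-SVP in the gas phase, in electronic energy, above the separated molecules. Now take the complex of the two partners as your zero. What is the barrier then? Here you find a 7.4 kcal/mol barrier at B3LYP-D3(BJ)/def2-SVP in the gas phase, in electronic energy, above the complex of the two partners. Counted from the complex of the two partners the barrier in electronic energy at B3LYP-D3(BJ)/def2-SVP in the gas phase is 5.8 kcal/mol higher than counted from the separated molecules. The depth of the complex is no sharp number here: in a double-zeta basis close partners borrow each other's basis functions, and that lowers both the complex and the transition state by a few kcal/mol against the separated molecules. And the energy of the whole step? For that you have a -66.2 kcal/mol reaction energy at B3LYP-D3(BJ)/def2-SVP in the gas phase, in electronic energy, between the separate, relaxed molecules of the two sides.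

Now keep the structures and change only the level at which the energies are taken. Start with ωB97M-V/def2-TZVP: what barrier does it give? On those structures you get a 3.9 kcal/mol barrier at ωB97M-V/def2-TZVP//B3LYP-D3(BJ)/def2-SVP in the gas phase, in electronic energy, above the separated molecules. Set against B3LYP-D3(BJ)/def2-SVP, ωB97M-V/def2-TZVP//B3LYP-D3(BJ)/def2-SVP raises the barrier, counted from the separated molecules, by 2.3 kcal/mol; both barriers are in electronic energy in the gas phase. For the whole step the same single points yield a -71.2 kcal/mol reaction energy at ωB97M-V/def2-TZVP//B3LYP-D3(BJ)/def2-SVP in the gas phase, in electronic energy, between the separate, relaxed molecules of the two sides.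

Next comes ωB97X-D/def2-TZVP, with the same two questions. The barrier comes out as a 5.0 kcal/mol barrier at ωB97X-D/def2-TZVP//B3LYP-D3(BJ)/def2-SVP in the gas phase, in electronic energy, above the separated molecules. Set against B3LYP-D3(BJ)/def2-SVP, ωB97X-D/def2-TZVP//B3LYP-D3(BJ)/def2-SVP raises the barrier, counted from the separated molecules, by 3.4 kcal/mol; both barriers are in electronic energy in the gas phase. The whole step then stands at a -69.9 kcal/mol reaction energy at ωB97X-D/def2-TZVP//B3LYP-D3(BJ)/def2-SVP in the gas phase, in electronic energy, between the separate, relaxed molecules of the two sides.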